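Every bond on the page is the same on both sides of this step: the pyrrolidine ring, the ethyl and acetyl groups on its fully substituted carbon, the neighbouring carbon with its aryl ring, and the methoxy and cyclopentyloxy groups on that aryl ring all stay as they are. That is where my answer to your question, how does this carbamate turn over, begins. Here is the molecule: `C1CCC(Oc2cc([C@@H]3[CH2:5][N:6]([C:1](=[O:2])[O:7][CH3:4])[CH2:3][C@@]3(CC)C(C)=O)ccc2OC)C1`. Find N6, the ring nitrogen. It holds the ring methylene carbons C3 and C5 and the carbonyl carbon C1; C1 carries the carbonyl oxygen O2 and the ester oxygen O7, and O7 carries the methyl carbon C4. The step is a turn around the carbon-nitrogen bond of a carbamate. C3 sits beside the carbon with the ethyl and acetyl groups, and C5 sits beside the carbon with the aryl ring, and these are the neighbours the carbonyl oxygen can face. The source of energies and structures is OrbMol v2, which is a neural network potential. The drawing leaves several things open. How far does the group swing at the top of the climb? Does N6 keep its shape there? What happens to C1-N6 and to the other bonds at C1? How much does the climb cost, and do the ends come out level? Track O2 first. The side of O2 is held by C3 in the form it leaves and by C5 in the form it reaches. In the form it leaves the torsion O2-C1-N6-C3 is about 5°, at the saddle point 62°, in the form it reaches about 175°. The torsion angle O2-C1-N6-C5 is about 170° in the form it leaves, -63° in the transition state and about 5° in the form it reaches. At the transition state both groups on N6 lean toward O2, one on each face of the carbonyl plane. Now turn to the bond that carries the motion and the atom at its end. C1-N6 stands at 1.41 Å in the transition state, against 1.35 Å in the form it leaves and 1.35 Å in the form it reaches. The angle sum at N6 reads about 335° at the saddle point, against 358° in the form it leaves and 359° in the form it reaches. The remaining bonds at C1 finish the picture. C1-O2 stays at 1.21 Å throughout. C1-O7 runs from 1.35 Å through 1.33 Å in the transition state to 1.35 Å. The twist about C1-O7 (zero when flat) is about 0° at all three points. OrbMol v2 imitates ωB97M-V in def2-TZVPD. With the shape in hand, take the energies. The measure is gas-phase electronic energy, from the starting form, if nothing else is said. Going over the top takes a barrier of 15.6 kcal/mol in electronic energy. A single starting conformer stands behind the barrier. The same climb costs 16.4 kcal/mol as the free energy of activation at 298 K and one atmosphere (Grimme's treatment of low modes). The end minus the start comes to 0.3 kcal/mol in electronic energy, and the two count as level. The free energy of the step at 298 K comes to 0.2 kcal/mol. Keep one thing in your notes. Just one of the two ways over the top was calculated.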